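`O=[C:3]([N:7]=[N+:4]=[N-:8])[C:2]1(C2CCC2)CC1>>[N:8]#[N:4].O=[C:3]=[N:7][C:2]1(C2CCC2)CC1`

`COC[C:2]1([C:3](=O)[N:7]=[N+:4]=[N-:8])CC1>>COC[C:2]1([N:7]=[C:3]=O)CC1.[N:4]#[N:8]`

Each of the two reactions drawn here, read from left to right, is a Curtius rearrangement.

The single change between the two structures is the group on C2: a cyclobutyl group in the cyclobutyl member, a methoxymethyl group in the methoxymethyl member. The rest of the drawing is common to both. Each reactant is an acyl azide built on a cyclopropane ring: C2 is a carbon of that three-membered ring, and it carries the varied group and the carbonyl carbon C3. C3 bears the oxygen and the azide chain, with N7 bonded to C3, N4 in the centre and N8 at the end. Three bonds form or break, the same in both members: C2-N7 forms, C2-C3 breaks and N7-N4 breaks. C3-N7 rises to a double bond, and N4-N8 rises to a triple bond. The varied group stands directly on C2, a reacting atom at which one bond forms and one breaks; none of the group's own bonds changes. The products of each member are dinitrogen, made of N4 and N8, and an isocyanate in which N7 stands on C2, with C3 linked to N7 and to the oxygen, and with the cyclopropane ring and the varied group still in place on C2.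

A barrier means, for both members, the height above the reactant at its lowest located minimum; the level and the medium stay the same throughout: B3LYP-D3(BJ)/def2-SVP, in the gas phase; no structure is optimised anew for the other kind of energy: geometries and harmonic frequencies are those of B3LYP-D3(BJ)/def2-SVP; a gap is called only where it is larger than 1.0 kcal/mol; the free energies are for 298.15 K, each molecule taken as an ideal gas at 1 atm.

In electronic energy, the cyclobutyl member has a barrier of 39.1 kcal/mol and the methoxymethyl member one of 41.2 kcal/mol: the two lie 2.1 kcal/mol apart, and the cyclobutyl member has the lower barrier.

In free energy the calculation gives 35.1 kcal/mol for the cyclobutyl member and 37.4 kcal/mol for the methoxymethyl member; the cyclobutyl member's is the lower by 2.3 kcal/mol.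

Between electronic energy and free energy the two barriers move by -4.0 kcal/mol (the cyclobutyl member) and -3.8 kcal/mol (the methoxymethyl member); taken as the methoxymethyl member's barrier less the cyclobutyl member's, the gap is +2.1 kcal/mol in electronic energy and +2.3 kcal/mol in free energy, a move of 0.2 kcal/mol.

Taking the counted pairs of the class together, 297 pairs of 203 reactions, the sizes of the moves have these medians: 3.7 kcal/mol for a barrier, 0.4 kcal/mol for a gap; for eight of ten gaps the move is 0.6 kcal/mol or less; 146 of the pairs have a gap that is called in electronic energy: in free energy the order is kept in 126 of these, turned round in none and too close to call in 20; the count holds this pair too.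

Should a further pair of this class come up, the gap in electronic energy stands for the gap in free energy, give or take 0.6 kcal/mol in eight cases of ten; the barriers themselves move at least twice as far: 3.7 kcal/mol in the median against 0.4 kcal/mol; what is counted is how the change of the kind of energy carries through a pair, not the error of the harmonic treatment.

For this pair the gap's move is 0.2 kcal/mol: within the 0.6 kcal/mol of eight in ten; the cyclobutyl member has the lower barrier in electronic energy and in free energy alike: the order holds.

How often such an estimate holds was counted on some computed cases of the class; for further cases it may hold less often.

Outside that comparison, on the same geometries, the more reliable ωB97M-V/def2-TZVP gives electronic barriers of 31.1 kcal/mol for the cyclobutyl member and 32.3 kcal/mol for the methoxymethyl member.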